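`CC(C)[C@:9]1(C)[O:5][O:4][O:1][CH2:8]1`

C8-C9 and O4-O5 are the bonds to be broken in `CC(C)[C@:9]1(C)[O:5][O:4][O:1][CH2:8]1>>[O+:1]([O-:4])=[CH2:8].CC(C)[C:9](C)=[O:5]`. The step drawn here, read from left to right, is a cycloreversion of a primary ozonide to a carbonyl oxide and a carbonyl compound. The reactant `CC(C)[C@@:9]1(C)[CH2:8][O:1][O:4][O:5]1` is a five-membered ring of two adjacent carbon atoms and three consecutive oxygen atoms. C9 is a stereocentre as drawn and bears a methyl group and an isopropyl group; C8 is a methylene carbon. No pair of atoms that is unlinked in the reactant becomes bonded on the product side. C8-O1 rises to a double bond in the carbonyl oxide `[CH2:8]=[O+:1][O-:4]`, where O1 carries a formal positive charge and O4 a formal negative charge. O5-C9 rises to a double bond in `C[C:9](=[O:5])C(C)C`, a ketone, and the stereocentre at C9 is gone. All energies are electronic energies in the gas phase; both levels are run on one set of geometries, from B3LYP-D3(BJ)/def2-SVP; a reaction energy is the difference between the separate, relaxed molecules of the two sides. This step's reaction energy is 1.8 kcal/mol at B3LYP-D3(BJ)/def2-SVP and -3.4 kcal/mol at B3LYP-D3(BJ)/def2-TZVP; the shift is -5.2 kcal/mol; so the reaction energy changes sign with the level. Over 31 counted steps of this class, the median shift is -5.3 kcal/mol and eight of ten fall between -6.1 kcal/mol and -4.4 kcal/mol; among those counted, this step lies inside that span. Given a further step of the class, take 5.3 kcal/mol off its reaction energy at B3LYP-D3(BJ)/def2-SVP to estimate the one at B3LYP-D3(BJ)/def2-TZVP, allowing 0.9 kcal/mol, that span's farthest reach from its median; it is the shift's spread that the margin measures: how near either level comes to the true value is another matter. This step by the rule: 1.8 kcal/mol less 5.3 kcal/mol comes to -3.5 kcal/mol, where B3LYP-D3(BJ)/def2-TZVP gives -3.4 kcal/mol; 0.1 kcal/mol apart, inside the margin. With the geometries unchanged, a better level, ωB97M-V/def2-TZVP, gives this step a reaction energy of +5.9 kcal/mol. In electronic energy the step is therefore uphill, not downhill.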